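Student: What happens in `C=[CH:2][C:5](N)=O.N[NH:8]N>>N[CH:5]=O.C=[CH:2][N:8](N)N`, and what does it cost?

Tutor: On seeing only these structures, the forecaster pictured a four-centre exchange in one motion. Let us take it slowly and begin with what the drawing shows. Partner A is `N[NH:8]N`, which bears H8 and N8, and partner B is `C=[CH:2][C:5](N)=O`, which bears C2 and C5. N8 is the central nitrogen of partner A, with H8 and two amino groups on it. C5 is the carbonyl carbon of partner B, and C2 is the inner carbon of its vinyl group. N8-H8 and C5-C2 break, H8-C5 and N8-C2 form, and the bonds that change join N8, H8, C5 and C2 in a ring of four atoms.

Now the forecaster's reasoning. N8 would deliver H8 to C5 and would attack C2 with its lone pair. The forecaster expected the C5-C2 bond to break in that same motion. It reasoned that the geometry would govern the barrier. It expected poor orbital overlap in a four-membered arrangement where a hydrogen would have to migrate from nitrogen to a trigonal carbon. The forecaster reasoned that the amino groups on N8 would make that nitrogen more nucleophilic, and that the carbonyl would make C5 a good acceptor of the hydrogen. It concluded that these features would soften the penalty somewhat and would do so without drama.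

For the look of the saddle point, the forecaster judged the bond bookkeeping to be close to balanced. It reasoned that this balance and four coupled bond changes should give a central transition state. It pictured C5-C2 as stretched but unsevered. It pictured N8-C2 as substantially formed.

Now to the calculation. Energies are given in electronic energy at ωB97M-V/def2-TZVP//B3LYP-D3(BJ)/def2-SVP in the gas phase, unless something else is named, and a barrier is counted from the separated molecules. Between the two sides of the equation, the calculation has a 2.8 kcal/mol reaction energy in electronic energy between the separate, relaxed molecules of the two sides at ωB97M-V/def2-TZVP//B3LYP-D3(BJ)/def2-SVP in the gas phase.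

And the climb itself? On the geometries optimised at B3LYP-D3(BJ)/def2-SVP, the saddle point's and those of the minima on both sides, the barrier in electronic energy above the separated molecules in the gas phase comes to 64.9 kcal/mol at B3LYP-D3(BJ)/def2-SVP, 69.7 kcal/mol at M06-2X/def2-TZVP and 70.0 kcal/mol at ωB97M-V/def2-TZVP. The blind forecast of 55.0 kcal/mol for the barrier in electronic energy above the separated molecules at ωB97M-V/def2-TZVP//B3LYP-D3(BJ)/def2-SVP in the gas phase lies 15.0 kcal/mol under the calculated value.

How is that cost shared between the two molecules? The electronic distortion energy of partner B at B3LYP-D3(BJ)/def2-SVP in the gas phase, 110.0 kcal/mol, is larger than that of partner A, 5.8 kcal/mol. Against these costs stands an electronic interaction energy of -50.9 kcal/mol between the two distorted partners at the transition state at B3LYP-D3(BJ)/def2-SVP in the gas phase. On the orbitals, the gap from the HOMO of partner B to the LUMO of partner A at B3LYP-D3(BJ)/def2-SVP, 8.2 eV, is larger than the gap from the HOMO of partner A to the LUMO of partner B at B3LYP-D3(BJ)/def2-SVP, 5.2 eV.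

Now the lengths, beginning with the new bond to nitrogen. The optimised structures have N8-C2 at 1.40 Å at the product end of the path and N8-C2 at 1.51 Å at the transition state. The forecast of 1.95 Å for N8-C2 is 0.44 Å longer than the calculated value.

The carbon-carbon bond under cleavage shows C5-C2 at 1.50 Å at the reactant end of the path and C5-C2 at 2.43 Å at the transition state. The forecast of 2.05 Å for C5-C2 is 0.38 Å shorter than the calculated value.

The two bonds to the travelling hydrogen come out with N8-H8 at 1.03 Å and H8-C5 at 2.26 Å.

Lengths give one view of the saddle point, and bond orders give another. For the progress of the bonds, by bond order is meant the Wiberg bond order in the IAO basis, by charge the IAO charge, at B3LYP-D3(BJ)/def2-SVP. N8-C2 has covered 80% of the way to its product bond order at the transition state, and C5-C2 has covered 77% of the way to its product bond order. For the hydrogen, N8-H8 has covered 9% of the way to its product bond order, and H8-C5 has covered 3% of the way to its product bond order. On average the four forming and breaking bonds stand at 42% of their change in bond order. Charge moves between the molecules as well: partner A has given up 0.54 e of charge at the transition state, and partner B has taken up 0.54 e of charge at the transition state. As for the course of the reaction, the path has a single stage. Along the path N8-C2 changes before C5-C2. The blind forecast that the transition state would be central holds: this is a central transition state.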